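What can be read off the drawing before any number is asked for? The reactant `[H]/N=[C:7](\[N:5]=[C:6]=O)[NH:9]N` carries three nitrogen groups on C7: an imino group, the hydrazinyl nitrogen N9 with its terminal amino group, and N5. N5 is the nitrogen of an isocyanate group whose carbon is C6, and C6 bears the oxygen. The product is `N=[C:7]=[N:5][C:6](=O)[NH:9]N`. There N9 sits on C6, beside the carbonyl oxygen, and C7 stands between two doubly bonded nitrogens.

Which bonds must change? N9-C6 forms and N9-C7 breaks. N5-C6 drops to a single bond, and C7-N5 rises to a double bond. The atoms N9, C7, N5 and C6 make up a ring of four atoms at the transition state.

What would one expect from the structures alone? The forecaster reasoned that N9 is a good nucleophile and that C6 is a strongly electrophilic carbon, so that the making of the new bond should be the easy part and should come first. It reasoned that the old bond at C7 would be harder to break, and that it would weaken only once N5 pushed electron density back toward C7. The forecaster pictured an addition stage that would be set apart from an elimination stage. It thought that the four-membered ring would cost energy, but that the electrophile at C6 and the groups made in the product should keep the cost moderate. The forecaster expected the transition state to lie midway in overall progress.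

To test any of this, two conventions have to be fixed. On the energies, what follows is electronic energy at B3LYP-D3(BJ)/def2-SVP in the gas phase wherever nothing else is named, with each barrier counted from the minimum at the reactant end of the path. On the bonds, by bond order is meant the Wiberg bond order in the IAO basis.

Where do N9 and its two carbon partners stand at a point near the reactant end? The calculation gives the answer at the molecule itself: 25% into the stretch of the path in which the bonds change, the electronic energy at B3LYP-D3(BJ)/def2-SVP in the gas phase stands at 23.6 kcal/mol above the minimum at the reactant end of the path; N9-C6 is 2.02 Å long (bond order 0.25), N9-C7 is 1.47 Å long (0.92).

What to look at next is the other end of the stretch, with the same two distances and the same two bond orders. By the calculation, 99% into that stretch the energy stands at 18.6 kcal/mol; N9-C6 is 1.41 Å long (bond order 1.06), N9-C7 is 2.48 Å long (0.02).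

How many stages lie between these two points? On that question, the blind forecast that the path would run in two stages does not hold: the path runs in one stage.

Which of the two bonds at N9 moves when? On the sequence, the forecast that N9-C6 would change before N9-C7 along the path stays open: the calculation does not settle it.

Where along the way does the top of the path lie? On the position, the forecast that the transition state would be central does not hold: judged by how far the bond changes have come, the transition state is late.

How high is that top? The calculation gives a barrier of 36.3 kcal/mol in electronic energy above the minimum at the reactant end of the path at B3LYP-D3(BJ)/def2-SVP in the gas phase. On the same geometries, a second functional gives a barrier of 33.5 kcal/mol in electronic energy above the minimum at the reactant end of the path at ωB97M-V/def2-TZVP//B3LYP-D3(BJ)/def2-SVP in the gas phase. As for the height, the blind forecast of 29.0 kcal/mol for the barrier in electronic energy above the minimum at the reactant end of the path at B3LYP-D3(BJ)/def2-SVP in the gas phase came out 7.3 kcal/mol too low.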